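Each partner carries one substituent at its reacting atoms, and the labelled reaction shows where: `C[c:1]1[n:11][n:3][cH:9][n:10][n:7]1.CC(=O)O[CH:6]=[CH2:8]>>CC(=O)O[C@@H:6]1[C@H:9]2[N:3]=[N:11][C@:1](C)([N:7]=[N:10]2)[CH2:8]1`. The step drawn here, read from left to right, is a Diels-Alder reaction of an azine with an alkene.

The azine `C[c:1]1[n:11][n:3][cH:9][n:10][n:7]1` is a ring of six atoms, four nitrogens and two carbons, in the sequence C1, N11, N3, C9, N10, N7. C1 and C9 are the atoms of this ring that take up new bonds. C1 bears a methyl group and C9 a hydrogen, and each is flanked by two ring nitrogens: N7 and N11 at C1, N3 and N10 at C9. The four nitrogens bear no substituent.

The alkene `[CH2:8]=[CH:6]OC(C)=O` reacts through its two doubly bonded carbons. C6 bears a hydrogen and the ester oxygen of an acetoxy group, and C8 is a methylene end with two hydrogens. Beyond that oxygen stand the carbonyl carbon and the methyl group of the acetyl part, and no bond among these atoms changes in the step.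

The drawn connection is specific. C1-C8 forms, joining the methyl-bearing ring carbon to the methylene end. C9-C6 forms, joining the ring carbon that bears hydrogen to the carbon that bears the acetoxy group. Each new bond thus has one end with a substituent other than hydrogen: the methyl group at C1 and the acetoxy group at C6. Within the azine ring, C1-N7, C1-N11, N3-C9 and N10-C9 each drop to a single bond, while N7-N10 and N11-N3 each rise to a double bond. In the alkene part, C8-C6 drops to a single bond.

The product `CC(=O)O[C@H:6]1[CH2:8][C@:1]2(C)[N:11]=[N:3][C@H:9]1[N:10]=[N:7]2` is a bicycle with C1 and C9 as bridgeheads. Three bridges of two atoms connect them: N11 and N3, N7 and N10, C8 and C6. Any two of these bridges close a ring of six atoms with the bridgeheads. C1 still carries its methyl group, C9 its hydrogen and C6 its acetoxy group, and C8 is now a methylene link between C1 and C6. All four nitrogens remain in the product, whose drawing specifies the configuration at C1, C6 and C9.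

How far a bond has come means the share that it has made of its change in Wiberg bond order between the path's two ends; energies are electronic, at B3LYP-D3(BJ)/def2-SVP, in the gas phase, counted from the complex of the two partners. The step has a barrier of 18.8 kcal/mol and a reaction energy of -12.6 kcal/mol. The saddle point has C1-C8 at 2.05 Å (bond order 0.44) and C9-C6 at 2.19 Å (bond order 0.34). At the saddle point the two forming bonds have come 41% of their way on the mean; its class, 210 steps computed alike, has a median of 42%, with eight of ten from 39% to 44%: this step lies inside that span. Halved at the median of their reaction energies, -7.0 kcal/mol, these steps show a median of 41% at the saddle points of the more downhill half and of 43% in the other half: in this class the bonds have come less far at the saddle points of the more downhill steps; this step is of the more downhill half. Three classes computed alike, in the order of their median reaction energies, each with that median and with the median of how far the bonds have come at its saddle points: a retro-Diels-Alder loss of dinitrogen from the bicyclic adduct of an azine and an alkene, 196 steps: -35.2 kcal/mol, 39%; a transfer of two hydrogens from an amine borane to an imine, 36 steps: -19.1 kcal/mol, 38%; this step's class, 210 steps: -7.0 kcal/mol, 42%. A next step of this step's class has 3 points to allow for around the class's median: eight of ten or more of its steps keep within that; less far the more downhill that next step is. This step's reaction energy is better taken from ωB97M-V/def2-TZVP, which on the same geometries gives -18.6 kcal/mol. At ωB97M-V/def2-TZVP the median reaction energy for this step's class would be about -13 kcal/mol in place of -7.0 kcal/mol.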